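Take the step as drawn, `C[C:11]1=[CH:5][CH:7]=[C:4](C(F)(F)F)[CH2:13][CH2:12]1.Cl[C:9]#[CH:8]>>C[c:11]1[cH:5][cH:7][c:4](C(F)(F)F)[cH:13][cH:12]1.Cl[CH:9]=[CH2:8]`: a methyl group sits on C11 and a trifluoromethyl group on C4 of the six-membered ring. C12, bonded to C11, carries H12, and C13, bonded to C4, carries H13; C13 and C12 are bonded to each other. On the alkyne, chlorine sits on C9, and C8 carries a hydrogen.

H13 passes from C13 to C8, and H12 passes from C12 to C9. So H13-C8 and H12-C9 form, while H13-C13 and C12-H12 break. The ring ends as `Cc1ccc(C(F)(F)F)cc1`, the alkyne as `C=CCl`. As drawn, from left to right, this step is a transfer of two hydrogens from a cyclohexadiene to an alkyne, drawn as one step.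

Where was the saddle point located? It and the minima on both sides were optimised at B3LYP-D3(BJ)/def2-SVP, and each other level named here is a single point on those geometries.

How high is the barrier at that level of geometry, and what is the reaction energy? The setting, unless another is named: electronic energy, B3LYP-D3(BJ)/def2-SVP, the gas phase, with a barrier measured from the separated molecules. The calculation finds a barrier that comes to 21.1 kcal/mol above the separated molecules, in electronic energy at B3LYP-D3(BJ)/def2-SVP in the gas phase. Alongside it stands a reaction energy that comes to -56.8 kcal/mol between the separate, relaxed molecules of the two sides, in electronic energy at B3LYP-D3(BJ)/def2-SVP in the gas phase.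

What does B3LYP/def2-SVP give on these geometries? Here the step carries a barrier that comes to 27.2 kcal/mol above the separated molecules, in electronic energy at B3LYP/def2-SVP//B3LYP-D3(BJ)/def2-SVP in the gas phase. The two sides are set apart by a reaction energy that comes to -57.0 kcal/mol between the separate, relaxed molecules of the two sides, in electronic energy at B3LYP/def2-SVP//B3LYP-D3(BJ)/def2-SVP in the gas phase. Set against B3LYP-D3(BJ)/def2-SVP, B3LYP/def2-SVP//B3LYP-D3(BJ)/def2-SVP raises the barrier, counted from the separated molecules, by 6.1 kcal/mol; both barriers are in electronic energy in the gas phase.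

The basis set stays in place for one further functional. What does ωB97X-D/def2-SVP give? This single point yields a barrier that comes to 26.7 kcal/mol above the separated molecules, in electronic energy at ωB97X-D/def2-SVP//B3LYP-D3(BJ)/def2-SVP in the gas phase. For the two sides there is a reaction energy that comes to -55.2 kcal/mol between the separate, relaxed molecules of the two sides, in electronic energy at ωB97X-D/def2-SVP//B3LYP-D3(BJ)/def2-SVP in the gas phase. Set against B3LYP-D3(BJ)/def2-SVP, ωB97X-D/def2-SVP//B3LYP-D3(BJ)/def2-SVP raises the barrier, counted from the separated molecules, by 5.6 kcal/mol; both barriers are in electronic energy in the gas phase.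

Functional and basis set both change next. What does PBE0-D3(BJ)/def2-TZVP give? The step has a barrier that comes to 22.6 kcal/mol above the separated molecules, in electronic energy at PBE0-D3(BJ)/def2-TZVP//B3LYP-D3(BJ)/def2-SVP in the gas phase. Beside it comes a reaction energy that comes to -56.0 kcal/mol between the separate, relaxed molecules of the two sides, in electronic energy at PBE0-D3(BJ)/def2-TZVP//B3LYP-D3(BJ)/def2-SVP in the gas phase. Set against B3LYP-D3(BJ)/def2-SVP, PBE0-D3(BJ)/def2-TZVP//B3LYP-D3(BJ)/def2-SVP raises the barrier, counted from the separated molecules, by 1.5 kcal/mol; both barriers are in electronic energy in the gas phase.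

One functional remains, with two basis sets. What does the smaller name, M06-2X/6-31G(d), give? The step shows a barrier that comes to 30.3 kcal/mol above the separated molecules, in electronic energy at M06-2X/6-31G(d)//B3LYP-D3(BJ)/def2-SVP in the gas phase. With it goes a reaction energy that comes to -55.2 kcal/mol between the separate, relaxed molecules of the two sides, in electronic energy at M06-2X/6-31G(d)//B3LYP-D3(BJ)/def2-SVP in the gas phase. Set against B3LYP-D3(BJ)/def2-SVP, M06-2X/6-31G(d)//B3LYP-D3(BJ)/def2-SVP raises the barrier, counted from the separated molecules, by 9.2 kcal/mol; both barriers are in electronic energy in the gas phase.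

And what of M06-2X/6-311+G(d,p), the last level on these geometries? Here the saddle point carries a barrier that comes to 31.2 kcal/mol above the separated molecules, in electronic energy at M06-2X/6-311+G(d,p)//B3LYP-D3(BJ)/def2-SVP in the gas phase. The two sides stand at a reaction energy that comes to -53.4 kcal/mol between the separate, relaxed molecules of the two sides, in electronic energy at M06-2X/6-311+G(d,p)//B3LYP-D3(BJ)/def2-SVP in the gas phase. Set against B3LYP-D3(BJ)/def2-SVP, M06-2X/6-311+G(d,p)//B3LYP-D3(BJ)/def2-SVP raises the barrier, counted from the separated molecules, by 10.1 kcal/mol; both barriers are in electronic energy in the gas phase.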